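An oxazole ring and the single-bonded oxygen of a formate group stand on neighbouring carbons in the step `c1coc([CH2:1][CH2:7][O:8][CH:4]=[O:5])n1>>[OH:5][CH:4]=[O:8].c1coc([CH:1]=[CH2:7])n1`. The step drawn here, read from left to right, is an ester pyrolysis (syn elimination of an acid from a carboxylic or carbonic ester). The reactant `[O:5]=[CH:4][O:8][CH2:7][CH2:1]c1ncco1` is a formate ester: C7, a methylene carbon, carries the ester oxygen O8, and O8 is joined to the formyl carbon C4, whose doubly bonded oxygen is O5. C1, the second methylene carbon, is attached to the oxazole ring at the ring carbon between the ring oxygen and the ring nitrogen, and H1 is one of the two hydrogens on C1. The product side holds two molecules: formic acid `[O:8]=[CH:4][OH:5]`, and `[CH2:7]=[CH:1]c1ncco1`, an oxazole with a vinyl group on that ring carbon. H1-O5 is the new bond on the product side, while H1-C1 and C7-O8 are gone. C1-C7 rises to a double bond, the one in the vinyl group. In the acid, O8-C4 rises to a double bond and C4-O5 drops to a single bond, and O5 is the hydroxyl oxygen that bears the former H1. The atoms H1, C1, C7, O8, C4 and O5 form the ring of six atoms at the transition state. In this class one molecule becomes two; both reaction energies are taken between the separate, relaxed molecules of the two sides, the reactant side's energy being taken off the product side's; energies, geometries and harmonic frequencies alike come from B3LYP-D3(BJ)/def2-SVP, gas phase. In electronic energy the reaction energy is 17.0 kcal/mol, with zero-point energy 13.7 kcal/mol: this step's correction comes to -3.3 kcal/mol. The correction is a change in zero-point energy, the energy that every vibration keeps even at absolute zero: where one molecule splits, some of its vibrations turn into translation and rotation of the two parts, which takes from the product side's zero-point energy. For the 8,144 computed steps of whatever class in which one molecule becomes two, the largest with 24 non-hydrogen atoms, the median correction is -3.8 kcal/mol, four in five from -5.0 kcal/mol to -2.4 kcal/mol; without a class to go by, the estimate is the electronic reaction energy less 3.8 kcal/mol, give or take 1.4 kcal/mol. -3.0 kcal/mol is the median correction of 226 counted steps of this one class; four in five of them lie from -3.5 kcal/mol to -2.4 kcal/mol; the step told here stands inside that range. The class's rule gives a further step's reaction energy with zero-point energy as its electronic reaction energy less 3.0 kcal/mol, give or take 0.6 kcal/mol (how far that range reaches from its median); the margins told here describe the correction's spread, not the reaction energy's accuracy. This step by the coarser rule: 13.2 kcal/mol, against 13.7 kcal/mol from the calculation, a gap of 0.5 kcal/mol, inside that rule's margin of 1.4 kcal/mol. The class's rule on this step: 17.0 kcal/mol less 3.0 kcal/mol gives 14.0 kcal/mol, 0.3 kcal/mol from the computed 13.7 kcal/mol, inside the class's margin of 0.6 kcal/mol; on this step the class's rule is the closer of the two.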